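`O=C[C@H:7](O)[C:8]#[N:5]`

C7-N5 has to be made and C7-C8 has to be broken in `O=C[C@H:7](O)[C:8]#[N:5]>>O=C[C@H:7](O)[N+:5]#[C-:8]`. This step is classed by the bonds that change in it: a carbon-nitrogen bond forms and a carbon-carbon bond breaks; the other members are steps that start from one molecule, taken from two public data sets and computed anew, that share this pattern. The sorting looks at the changing bonds and at which of them share an atom, at nothing beyond in the molecule; the members hold up to 10 non-hydrogen atoms.

Worth keeping straight for later: the reactant is a small nitrile with three carbons in its chain. C7 is the saturated carbon in the middle, and it carries a hydrogen, a hydroxyl group, a formyl group and C8. C8 is the carbon of the cyano group; it has two neighbours, C7 and N5, and its triple bond runs to N5. N5 is the terminal atom of the reactant, bonded to C8 alone and with no formal charge. C8 carries no formal charge either. In the reactant, C7 and N5 are two bonds apart, with C8 between them, and all three reacting atoms lie in that one short stretch of the chain. The product is an isocyanide and an isomer of the reactant. What is new in it is the C7-N5 bond: N5 now bears C7 and C8 and a formal positive charge, and C8 is now the terminal atom, bonded to N5 alone, with a formal negative charge.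

Barriers from the minimum at the reactant end of the path, in electronic energy, in the gas phase, on geometries optimised at B3LYP-D3(BJ)/def2-SVP. This step's barrier reads 51.5 kcal/mol at B3LYP/def2-SVP and 50.9 kcal/mol at B3LYP-D3(BJ)/def2-SVP, a move by -0.6 kcal/mol. The 297 steps of its class computed alike show -0.3 kcal/mol in the median for that change, eight of ten between -1.0 kcal/mol and +0.4 kcal/mol: this step lies inside that span. -0.3 kcal/mol: so small is the class's median move between B3LYP/def2-SVP and B3LYP-D3(BJ)/def2-SVP; for a next step of this class computed alike the allowance is what matters, 0.7 kcal/mol around the barrier at B3LYP/def2-SVP with the median added; eight of ten or more of the counted steps lay inside. Taken as it is, this step's barrier at B3LYP/def2-SVP misses the one at B3LYP-D3(BJ)/def2-SVP by 0.6 kcal/mol; adding the median gives 51.2 kcal/mol and leaves 0.3 kcal/mol: within the allowance. The 297 steps counted include this step.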